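`CC[S:7]C.N#Cc1ccc([C:6](=[O:8])[O:3][OH:9])cc1`

Two bonds to make, S7-O9 and H9-O8, and two to break, O9-H9 and O9-O3: you can read all four off the reaction as drawn, `CC[S:7]C.N#Cc1ccc([C:6](=[O:8])[O:3][OH:9])cc1>>CC[S@@:7](C)=[O:9].N#Cc1ccc([C:6]([OH:8])=[O:3])cc1`. What are the two molecules on the left? One is `CC[S:7]C`, a sulfide whose sulfur, S7, carries an ethyl group and a methyl group. The other is `N#Cc1ccc([C:6](=[O:8])[O:3][OH:9])cc1`, the peracid. Its carbon C6 stands on a benzene ring, and a cyano group stands on the same ring, para to C6. C6 carries O8 by a double bond and O3 by a single bond; O3 is joined to O9, and O9 carries the hydrogen H9. On the right you find `CC[S@@](C)=O` and `N#Cc1ccc(C(=O)O)cc1`. The step drawn here, read from left to right, is an oxidation of a sulfide or thiophene at sulfur by a peracid.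

Now follow the atoms. Which atom passes from one partner to the other? It is O9. It starts out bonded to O3 and to H9, and it ends up on S7 with neither of them. S7-O9 forms, and S7 then bears the ethyl group, the methyl group and O9, with a definite configuration drawn at sulfur. What becomes of H9? O9-H9 breaks and H9-O8 forms, so the hydrogen ends up on the oxygen that began as the carbonyl oxygen. And O3? O9-O3 breaks, and O3 stays on C6.

Look next at C6 and its two oxygens. O3-C6 rises to a double bond. C6-O8 drops to a single bond. You see that the two oxygens have traded roles: O8 is now the hydroxyl oxygen of the acid, and O3 is its carbonyl oxygen. The benzene ring and the cyano group stand in the product as they stood in the peracid, and the ethyl and methyl groups stay on S7. Count it up: two bonds form, two break, two change their order, all in the same step, and six atoms carry all of that change. How far have the four forming and breaking bonds come at the saddle point, and where does that place this step among its like?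

A bond's progress is the share made of its change in Wiberg bond order from end to end of the path; the energies, electronic, in the gas phase, at B3LYP-D3(BJ)/def2-SVP, count from the complex of the two partners. 12.4 kcal/mol up to the saddle point, -44.4 kcal/mol from end to end of the path. The saddle point has S7-O9 at 2.23 Å (bond order 0.40), H9-O8 at 1.74 Å (bond order 0.11), O9-H9 at 1.00 Å (bond order 0.74) and O9-O3 at 1.77 Å (bond order 0.56). The 74 steps of its class, computed alike, have a median of 26% for how far the four forming and breaking bonds have come at the saddle point, and eight of ten lie between 22% and 32%; here it is 22% on the mean: this step lies at the lower edge of that span, within a point of its end. Up to a reaction energy of -41.7 kcal/mol, their median, these steps make up the more downhill half, with saddle points at a median of 24%; the other half at 28%: in this class the bonds have come less far at the saddle points of the more downhill steps; this step is of the more downhill half. Three classes computed alike, in the order of their median reaction energies, each with that median and with the median of how far the bonds have come at its saddle points: this step's class, 74 steps: -41.7 kcal/mol, 26%; a ring closure of an alpha-diazoimine to a 1,2,3-triazole, 69 steps: -21.5 kcal/mol, 20%; a cheletropic loss of carbon monoxide from a cyclic ketone to a diene, 382 steps: +28.9 kcal/mol, 58%. Within 6 points of the median of this step's class: there lie eight of ten or more of its steps, and so much a next step of the class has to allow for; less far the more downhill that next step is. Oxidised sulfur needs a larger basis than def2-SVP. For steps of this kind the more reliable ωB97M-V/def2-TZVP puts the reaction energy about 10 kcal/mol lower than B3LYP-D3(BJ)/def2-SVP does, which would make it about -54 kcal/mol for this step. At ωB97M-V/def2-TZVP the median reaction energy for this step's class would be about -52 kcal/mol in place of -41.7 kcal/mol.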